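A: Look at the triene `Clc1ccc(/[CH:2]=[CH:3]/[CH:1]=[CH:4]\[CH:7]=[CH2:8])cc1`. C2 carries the para-chlorophenyl ring, and C8 is a bare methylene end. The chlorine sits on the other side of the aryl ring from C2.
B: And the product?
A: `Clc1ccc([C@@H:2]2[CH2:8][CH:7]=[CH:4][CH:1]=[CH:3]2)cc1`, a six-membered ring as drawn. C8-C2 forms. C7-C4 and C1-C3 rise to double bonds. C8-C7, C4-C1 and C3-C2 drop to single bonds.
B: What would one expect from the drawings alone?
A: The forecaster reasoned that cyclic conjugation of six electrons should steady the saddle point and keep the climb moderate. It reasoned that the aryl group would lose its conjugation with the chain as C2 turns tetrahedral, which should push the barrier up slightly. The chlorine was expected to matter little.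
B: And the energy of reaction?
A: The forecaster argued that trading a pi bond for a sigma bond should pay well, but that the lost conjugation would take back part of the gain.
B: Then fix the convention.
A: Here energies are given in electronic energy at ωB97M-V/def2-TZVP//B3LYP-D3(BJ)/def2-SVP in the gas phase, unless something else is named, and a barrier is counted from the reactant at its lowest located minimum. For this closure the calculation finds a barrier of 29.3 kcal/mol in electronic energy above the reactant at its lowest located minimum at ωB97M-V/def2-TZVP//B3LYP-D3(BJ)/def2-SVP in the gas phase.
B: How does that compare with the blind estimate?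
A: The blind forecast of 30.0 kcal/mol for the barrier in electronic energy above the reactant at its lowest located minimum at ωB97M-V/def2-TZVP//B3LYP-D3(BJ)/def2-SVP in the gas phase was 0.7 kcal/mol too high, which counts as a hit. On the energy of reaction, the blind forecast of -12.0 kcal/mol for the reaction energy in electronic energy between the separate, relaxed molecules of the two sides at ωB97M-V/def2-TZVP//B3LYP-D3(BJ)/def2-SVP in the gas phase was 3.7 kcal/mol too high.
B: Now change the kind of energy.
A: Next comes a barrier of 29.0 kcal/mol in electronic energy with zero-point energy above the reactant at its lowest located minimum at ωB97M-V/def2-TZVP//B3LYP-D3(BJ)/def2-SVP in the gas phase. The enthalpy of activation is the enthalpy of the saddle point minus that of the reactant, thermal terms included. For this step it is a barrier of 28.3 kcal/mol in enthalpy above the reactant at its lowest located minimum at ωB97M-V/def2-TZVP//B3LYP-D3(BJ)/def2-SVP in the gas phase.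
B: And free energy?
A: The harmonic treatment yields a barrier of 30.2 kcal/mol in free energy (harmonic, 1 atm) above the reactant at its lowest located minimum at ωB97M-V/def2-TZVP//B3LYP-D3(BJ)/def2-SVP in the gas phase. With the other treatment of the low modes and the other standard state one obtains a barrier of 30.0 kcal/mol in free energy (low modes after Grimme, 1 M) above the reactant at its lowest located minimum at ωB97M-V/def2-TZVP//B3LYP-D3(BJ)/def2-SVP in the gas phase.
B: Same geometries, other levels?
A: On the geometries optimised at B3LYP-D3(BJ)/def2-SVP, the saddle point's and those of the minima on both sides, the barrier in electronic energy above the reactant at its lowest located minimum in the gas phase comes to 28.1 kcal/mol at B3LYP-D3(BJ)/def2-SVP, 28.6 kcal/mol at B3LYP-D3(BJ)/def2-TZVP, 26.7 kcal/mol at PBE0-D3(BJ)/def2-SVP, 28.8 kcal/mol at ωB97X-D/def2-SVP and 29.3 kcal/mol at ωB97M-V/def2-TZVP. For one of them, set against B3LYP-D3(BJ)/def2-SVP, PBE0-D3(BJ)/def2-SVP//B3LYP-D3(BJ)/def2-SVP lowers the barrier, counted from the reactant at its lowest located minimum, by 1.4 kcal/mol, both in electronic energy in the gas phase.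
B: Solvent?
A: Going from the gas phase to a conductor-like polarizable continuum model of toluene at B3LYP-D3(BJ)/def2-SVP, in electronic energy, moves the barrier, counted from the reactant at its lowest located minimum, by 0.3 kcal/mol, which counts as about the same. For the second medium, going from the gas phase to a conductor-like polarizable continuum model of acetonitrile at B3LYP-D3(BJ)/def2-SVP, in electronic energy, moves the barrier, counted from the reactant at its lowest located minimum, by 0.6 kcal/mol, which counts as about the same.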